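What can be read off the drawings alone? In `C[C:2]1([C:7]#[N:6])CCC1>>C[C:2]1([N+:6]#[C-:7])CCC1` and in `C1C[CH:2]([C:7]#[N:6])C1>>C1C[CH:2]([N+:6]#[C-:7])C1` a cyano group hangs on C2, a carbon of a four-membered ring. C2-C7 breaks and C2-N6 forms, and the three reacting atoms make a ring of three at the transition state. The one change sits on C2 itself, the atom that gives up one bond and takes on the other: a methyl group in `CC1(C#N)CCC1`, a hydrogen in `N#CC1CCC1`.

What would one guess before any number? The forecaster pictured the cyano group sliding sideways across C2 and drifting toward a cyanide-like fragment. It reasoned that C2 would take on cation-like character on the way. A methyl group should steady such positive character better than a hydrogen, and that should bring the barrier down. The forecaster thought that the methyl group would also get in the way of the passing cyano group, but it expected the electronic help to outweigh this. It reasoned that the same donation would steady the methyl reactant as well, so the gap should stay small.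

How high are the two climbs? For the convention, what follows is electronic energy at ωB97M-V/def2-TZVP on geometries from B3LYP-D3(BJ)/def2-SVP in the gas phase wherever nothing else is named, with each barrier counted from the minimum at the reactant end of the path. On the direction, the blind forecast that the methyl member would have the lower barrier holds: the barrier in electronic energy above the minimum at the reactant end of the path at ωB97M-V/def2-TZVP//B3LYP-D3(BJ)/def2-SVP in the gas phase for the hydrogen member, 58.4 kcal/mol, is higher than that for the methyl member, 56.8 kcal/mol. Set against each other, the barrier in electronic energy above the minimum at the reactant end of the path at ωB97M-V/def2-TZVP//B3LYP-D3(BJ)/def2-SVP in the gas phase of the methyl member lies 1.6 kcal/mol below that of the hydrogen member. On the size, the blind forecast of 2.0 kcal/mol for the gap by which the methyl member would lie below the other, both barriers taken in electronic energy above the minimum at the reactant end of the path at ωB97M-V/def2-TZVP//B3LYP-D3(BJ)/def2-SVP in the gas phase, came out 0.4 kcal/mol too large, which counts as a hit.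

What has to be known next is the state of C2 at the saddle point. A word on definitions: charges are IAO charges and bond orders are Wiberg bond orders in the IAO basis, at B3LYP-D3(BJ)/def2-SVP. The calculation finds that the charge on C2 at the transition state of the methyl member, 0.17 e, is more positive than that at the transition state of the hydrogen member, 0.01 e. And the migrating group? For its carbon, the charge on C7 at the transition state of the methyl member, -0.12 e, is more negative than that at the transition state of the hydrogen member, -0.09 e. For its nitrogen, the charge on N6 at the transition state of the hydrogen member, -0.21 e, and that at the transition state of the methyl member, -0.23 e, are about the same.

How far has each bond come? The breaking bond is the one to ask about at a carbon with positive character: the share of its change in bond order that C7-C2 has made at the transition state of the hydrogen member, 51%, and the share of its change in bond order that C2-C7 has made at the transition state of the methyl member, 54%, are about the same. For the forming bond, the share of its change in bond order that N6-C2 has made at the transition state of the hydrogen member, 41%, and the share of its change in bond order that C2-N6 has made at the transition state of the methyl member, 38%, are about the same. As to the place on the path, the transition state is central in both members.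

Where does the step end? The calculation gives that the reaction energy in electronic energy between the minima at the two ends of the path at ωB97M-V/def2-TZVP//B3LYP-D3(BJ)/def2-SVP in the gas phase for the hydrogen member, 19.1 kcal/mol, is higher than that for the methyl member, 17.7 kcal/mol.

Does the choice of method touch the two climbs? On the geometry's own footing the calculation gives a barrier of 62.0 kcal/mol in electronic energy above the minimum at the reactant end of the path at B3LYP-D3(BJ)/def2-SVP in the gas phase for the methyl member. Beside it stands a barrier of 63.8 kcal/mol in electronic energy above the minimum at the reactant end of the path at B3LYP-D3(BJ)/def2-SVP in the gas phase for the hydrogen member.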